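How far can the median of a class stand in for one of its members, when nothing yet has been worked out for that member itself? A small isocyanate gives a clean test.

The starting material is `C/C=C/N=C=O`, with labels `C/[CH:1]=[CH:8]/[N:5]=[C:3]=O`. It is an open chain. A methyl group sits on C1, C1 is double-bonded to C8, C8 carries the nitrogen N5, and N5 is double-bonded to C3, which bears the oxygen. The product is `C[C@@H]1[C@H]2C(=O)N12`, with labels `C[C@H:1]1[N:5]2[C:3](=O)[C@@H:8]21`. Here the chain has folded onto itself into two fused three-membered rings. One ring holds C1, N5 and C8, the other holds N5, C3 and C8. Two new bonds are needed for that. C8-C3 forms, and C1-N5 forms. In the drawings C8-C1 drops to a single bond, and N5-C3 drops to a single bond as well. The oxygen stays double-bonded to C3, and the methyl group stays on C1. At the saddle point the reacting atoms form a ring of four.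

What ties this reaction to its relatives?

What makes these reactions one class: C8-C3 and C1-N5 form, and C8-C1 and C8-N5 and N5-C3 change their bond order; one reactant molecule; the RGD1 data set, computed anew at B3LYP-D3(BJ)/def2-SVP. Nothing else is shared by rule. The numbers of the class are counted over the 37 reactions of this class from the RGD1 data set that we have computed anew, each with a path of our own that joins its two ends.

Before the energies come in, the convention: the level is ωB97M-V/def2-TZVP//B3LYP-D3(BJ)/def2-SVP in the gas phase and the energies are given in electronic energy, unless something else is named; a barrier is counted from the minimum at the reactant end of the path. The middle of the collection is a median barrier of the class of 75.4 kcal/mol in electronic energy above the minimum at the reactant end of the path. How wide is the spread around it? Near one end stands a 10th-percentile barrier of the class of 54.2 kcal/mol. Near the other end stands a 90th-percentile barrier of the class of 99.3 kcal/mol.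

What does the card say for the isocyanate itself, and how far off is it? As it came out, the class card's estimate of 75.4 kcal/mol for the barrier in electronic energy above the minimum at the reactant end of the path at ωB97M-V/def2-TZVP//B3LYP-D3(BJ)/def2-SVP in the gas phase, made without this reaction, came out 7.4 kcal/mol too high. How good is such a stand-in across the collection? The test by leaving out yields a mean absolute error of 14.7 kcal/mol for the card's own estimate of the barrier in electronic energy (the median of the other members), each member left out in turn. In the same count, for 11% of the members the left-out estimate lies within two kcal/mol of the calculated barrier.

Now the reaction's own energies. The calculation finds a barrier of 68.0 kcal/mol in electronic energy above the minimum at the reactant end of the path at ωB97M-V/def2-TZVP//B3LYP-D3(BJ)/def2-SVP in the gas phase. What does the bicyclic product cost against the open chain? The answer is a reaction energy of 43.7 kcal/mol in electronic energy between the minima at the two ends of the path at ωB97M-V/def2-TZVP//B3LYP-D3(BJ)/def2-SVP in the gas phase.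

The lengths of the two new bonds are the other thing a card can offer. Among the relatives, the long end of the range is marked by a 90th-percentile C8-C3 length of 1.90 Å at the transition states of the class and by a 90th-percentile C1-N5 length of 2.20 Å. For the carbon-carbon closure, the class card's estimate of 1.68 Å for C8-C3 at the transition state, made without this reaction, came out 0.15 Å too long. For the carbon-nitrogen closure, the class card's estimate of 2.06 Å for C1-N5 at the transition state, made without this reaction, came out 0.06 Å too short. The optimised saddle point of this reaction has lengths of 1.53 Å for C8-C3 and 2.12 Å for C1-N5 at the transition state. Which of the two closures has come further there? For words of that sort, the bond orders are of Wiberg's kind, in the IAO basis, at B3LYP-D3(BJ)/def2-SVP. By that measure, at the transition state, C1-N5 is less advanced than C8-C3. As for where the saddle point lies along the path, the transition state is late.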